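Today you get a chain of two computed steps, and you begin where you always begin, with the drawing. The first structure is `C=C(C)C(N)C(=C)N`, and with labels it is written `C[C:10](=[CH2:11])[CH:9]([C:8](N)=[CH2:2])[NH2:5]`. Look at C9, the carbon in the middle. It carries one hydrogen and three groups. One is an amino group, whose nitrogen is N5 and one of whose hydrogens is H5. One is an isopropenyl group: C10 bears a methyl group and is double-bonded to the methylene end C11. The third is a vinyl group with an amino group on it: C8 bears that amino group and is double-bonded to the methylene end C2, and H2 is one of the hydrogens on C2.

Which of several like atoms carries a label into the next step is our convention, no finding; otherwise an atom keeps its label throughout. From the first structure to the last, by the labels: C11-H2, H5-C2 and C10-C8 are there at the end and were not at the start; H2-C2, C9-C8 and N5-H5 were there at the start and are not at the end.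

Which of these changes belongs to which step? What molecules stand between the two outer structures? How high are the barriers?

Take the first step. In step 1 C11-H2 forms and H2-C2 and C9-C8 break. One bond forms and two break, then. Name the atoms that take part: C11, H2, C2, C8, C9 and C10. At the saddle point these reacting atoms form a ring of six atoms.

What does that give? With C9-C8 broken, there are two molecules on the product side. They are `CC(C)=CN` and `C#CN`, with labels `C[C:10]([CH3:11])=[CH:9][NH2:5]` and `N[C:8]#[CH:2]`. Read the one that contains C9. C11 has become a methyl group with the former H2 on it. C11-C10 drops to a single bond, and C10-C9 rises to a double bond. The amino group of N5 stands on C9, at one terminus of this double bond, and C10 at its opposite terminus bears two methyl groups. Now read the small molecule. C2 carries one hydrogen, C8 carries its amino group, and C8-C2 is drawn as a triple bond.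

How high is the barrier? You need to know what kind of number you are about to hear.

A barrier counts from the side before its step, each molecule optimised on its own; all energies are electronic energies, without zero-point or thermal corrections, at B3LYP-D3/TZVP in the gas phase. The RGD1 data set reports no path followed from any of these saddle points at a DFT level: it tied each to its reaction by a trained classifier; the energies, at B3LYP-D3/TZVP, are the set's; the bond orders and charges, at B3LYP-D3(BJ)/def2-SVP on its geometries, are ours.

The calculation finds a barrier of 69.2 kcal/mol for step 1. Beside it stand a reaction energy of 36.8 kcal/mol for step 1 and a reverse barrier of 32.4 kcal/mol for step 1.

And what does the saddle point look like? The optimised structure has lengths of 1.36 Å for C11-H2 and 1.41 Å for H2-C2 and 2.28 Å for C9-C8 at the saddle point of step 1. A word on terms: by bond order is meant the Wiberg bond order in the IAO basis, by charge the IAO charge, at B3LYP-D3(BJ)/def2-SVP on the data set's geometries. How far has each changing bond come? For H2 and its two carbon partners you find a bond order of 0.49 for C11-H2 at the saddle point of step 1 and a bond order of 0.43 for H2-C2. The breaking carbon-carbon bond shows a bond order of 0.30 for C9-C8. The three bonds of the ring that only change their order show a bond order of 2.25 for C8-C2, a bond order of 1.44 for C10-C9 and a bond order of 1.30 for C11-C10.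

Now the second step, which has the two molecules `C[C:10]([CH3:11])=[CH:9][NH2:5]` and `[CH:2]#[C:8]N` as its reactants. In step 2 H5-C2 and C10-C8 form and N5-H5 breaks. Here two bonds form and one breaks. Where do these atoms sit? H5 is on N5, the nitrogen of the amino group. C10 is the carbon with the two methyl groups. C8 and C2 are the two carbons of the triple bond. The reacting atoms are H5, C2, C8, C10, C9 and N5, and at the saddle point they form a ring of six atoms.

What molecule comes out? The product is one molecule, `[H]/N=C/C(C)(C)C(=C)N`, with labels `[H]/[N:5]=[CH:9]/[C:10](C)([CH3:11])[C:8](N)=[CH2:2]`. Read it off. C10 now has four carbon neighbours: two methyl groups, C9 and C8. C10-C9 drops to a single bond, and N5-C9 rises to a double bond, with one hydrogen left on N5. C8 carries its amino group, C8-C2 is drawn as a double bond, and C2 is a methylene end that bears the former H5.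

On the energy side you find a barrier of 26.0 kcal/mol for step 2 and a reaction energy of -38.4 kcal/mol for step 2. The way back has a reverse barrier of 64.4 kcal/mol for step 2.

What about the geometry at this saddle point? The structure shows lengths of 1.34 Å for H5-C2 and 2.48 Å for C10-C8 and 1.31 Å for N5-H5 at the saddle point of step 2. Among the bond orders you meet a bond order of 0.47 for H5-C2, a bond order of 0.44 for N5-H5 and a bond order of 0.25 for C10-C8. The bonds of the ring that only change their order show a bond order of 1.39 for N5-C9, a bond order of 1.48 for C10-C9 and a bond order of 2.21 for C8-C2.

You have reached the last side, and the two steps can be set on one scale.

We have joined these steps, which the data set holds as separate entries: one entry's product side is the next entry's reactant side, and its energies in the two entries agree within 0.05 kcal/mol. The numbers do not say that a molecule would take this road.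

How is a height on that scale made? The products of step 1 lie 36.8 kcal/mol above the starting molecule; step 2's barrier is 26.0 kcal/mol; so its saddle point lies 62.8 kcal/mol above the starting molecule. And the top of this road? The highest point of this chain is the saddle point of step 1, 69.2 kcal/mol above the starting molecule. Where does the last side lie? This chain ends 1.6 kcal/mol below the starting molecule. What do the two barriers say side by side? Step 1 has the largest barrier, 69.2 kcal/mol, which is also the largest rise to any later saddle point: judged by electronic energy, it is the slowest step of this chain.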